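The bonds to be made and broken are named by the atom labels of `CCC[CH2:3][C:1](=O)[CH:5]=[N+:2]=[N-:4]>>CCC[CH2:3][CH:5]=[C:1]=O.[N:2]#[N:4]`. As drawn, from left to right, this step is a Wolff rearrangement.

The left side holds one molecule, the diazo ketone `CCC[CH2:3][C:1](=O)[CH:5]=[N+:2]=[N-:4]`. Its carbonyl carbon C1 bears the oxygen and two carbon neighbours. One is C3, the methylene end of an unbranched butyl group, with two hydrogens and the remaining three carbons of the chain on it. The other is C5, which carries one hydrogen and the diazo group. In that group N2 stands between C5 and the terminal N4, with a formal positive charge on N2 and a formal negative charge on N4, and C5-N2 and N2-N4 are both drawn as double bonds.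

One bond forms and two break. C3-C1 breaks, and C3-C5 forms in the same step: C3 keeps its two hydrogens and its chain and changes its carbon partner. No bond within the chain beyond C3 changes. C5-N2 breaks, which separates the two nitrogens from the carbon skeleton as a molecule of their own. N2-N4 rises to a triple bond, giving neutral dinitrogen, `N#N`. C1-C5 rises to a double bond. The carbon product is the ketene `CCC[CH2:3][CH:5]=[C:1]=O`, drawn with no formal charge on any atom: C1 bears two double bonds, one to the oxygen and one to C5, and C5 bears C3 and one hydrogen. The carbon-oxygen bond is drawn double on both sides of the arrow.

Counted from the reactant at its lowest located minimum; in this class one molecule passes through the saddle point; all at B3LYP-D3(BJ)/def2-SVP, geometries and harmonic frequencies too, as an ideal gas at 298.15 K and 1 atm. A Gibbs free energy of activation adds to the electronic barrier the changes in zero-point energy, thermal enthalpy and, times minus the temperature, entropy. A correction of -4.6 kcal/mol leads from 43.9 kcal/mol in electronic energy to 39.3 kcal/mol in free energy. By itself the entropy term is -1.7 kcal/mol: on one molecule's way to the saddle point, translation and nearly all rotation stay as they were. Over 104 counted reactions of the class: a median of -4.9 kcal/mol, -5.6 kcal/mol to -3.6 kcal/mol for four in five; here it lies inside that range. What to try on a further reaction of the class: take off 4.9 kcal/mol, allow a margin of 1.3 kcal/mol; at least four cases in five stayed inside that. Here: 43.9 kcal/mol less 4.9 kcal/mol leaves 39.0 kcal/mol, against 39.3 kcal/mol computed: 0.3 kcal/mol apart, inside the margin.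

How often such an estimate holds was counted on some computed cases of the class; for further cases it may hold less often.

B3LYP-D3(BJ)/def2-SVP puts this step's electronic barrier too high: on the same geometries ωB97M-V/def2-TZVP gives 33.6 kcal/mol.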